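`C[N-:8][N+:6]#[C:3]C(F)(F)F.Clc1ccccc1C[C:2]#[CH:5]`

A trifluoromethyl group sits on C3 of the nitrile imine `C[N-:8][N+:6]#[C:3]C(F)(F)F`, and a methyl group sits on N8 at its other end. The alkyne `Clc1ccccc1C[C:2]#[CH:5]` is terminal: C5 carries a hydrogen, and C2 carries a methylene group that links it to a benzene ring with a chlorine on the neighbouring ring carbon. The product is `C[n:8]1[n:6][c:3](C(F)(F)F)[cH:5][c:2]1Cc1ccccc1Cl`. The step drawn here, read from left to right, is a 1,3-dipolar cycloaddition of a nitrile imine to an alkyne. In the chain of the nitrile imine, N8 is bonded to N6 and N6 to C3, with a triple bond between N6 and C3; N8 bears the formal negative charge and N6 the formal positive charge. Two bonds form: C3-C5 joins the carbon end of that chain to the terminal carbon of the alkyne, and N8-C2 joins the nitrogen end to the inner alkyne carbon, the one bearing the methylene group. The ring closed in the product has five atoms, in the order N8, N6, C3, C5, C2. Written with localised double bonds, the product has C3-N6 and C5-C2 as double bonds where the reactants have triple ones, and it carries no formal charges. The barriers told here are electronic energies, all at B3LYP-D3(BJ)/def2-SVP; the geometries are those optimised in the gas phase, and a solvent model enters by single-point energies on them; as its zero a barrier has the separated molecules. This step's barrier stands at 3.9 kcal/mol in the gas phase and at 5.4 kcal/mol in a conductor-like polarizable continuum model of acetonitrile, and the shift is +1.5 kcal/mol. With 341 steps of this class counted, the shifts centre on a median of +2.1 kcal/mol, with eight of ten inside +1.3 kcal/mol to +3.1 kcal/mol; this step is one of the counted; it lies within that span. When a further step of the class is taken up, the barrier in the gas phase plus 2.1 kcal/mol serves as the estimate of the one in the conductor-like model of acetonitrile, plus or minus 1.0 kcal/mol, the span's greatest distance from the median; such a margin leaves the continuum model's own error aside. Carried out on this step, the rule gives 3.9 kcal/mol plus 2.1 kcal/mol, that is 6.0 kcal/mol; in the conductor-like model of acetonitrile the calculation finds 5.4 kcal/mol, and that leaves 0.6 kcal/mol, inside the margin; the barrier in the gas phase, left as it is, lies 1.5 kcal/mol from the value computed in the conductor-like model of acetonitrile.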